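`[H]/N=[C:7](/N)[CH2:9][C:5]1(N)C[NH:3]1`

Notes to self on the aziridine-to-guanidine shift. The ring in which the bonds change at the saddle point has four atoms: N3, C5, C9 and C7. Written out with labels, the step is `[H]/N=[C:7](/N)[CH2:9][C:5]1(N)C[NH:3]1>>[H]/N=[C:7](/N)[NH:3]C[C:5](N)=[CH2:9]`.

Reading the reactant `[H]/N=[C:7](/N)[CH2:9][C:5]1(N)C[NH:3]1` as drawn: N3 and C5 are two of the three members of an aziridine ring. C5 also carries an amino group and the methylene C9. C9 in turn holds the amidine carbon C7, which has its own imine nitrogen and amino group. In the product `[H]/N=[C:7](/N)[NH:3]C[C:5](N)=[CH2:9]` the amidine carbon sits on N3, the three-membered ring is gone, and C9 is a terminal methylene.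

Bookkeeping of the bonds. N3-C7 forms. C7-C9 breaks. N3-C5 breaks, and that opens the aziridine. C5-C9 rises to a double bond. One bond forms and two break. The amidine group as a whole moves from carbon to nitrogen, across the C5 corner, and the ring methylene that was bonded to both N3 and C5 stays on N3 and C5 as a plain chain link.

Questions I want answered before I quote anything. How high is the barrier for a shift through this four-atom ring? What does the step give back between its two end minima? How far apart do the numbers stand when the same stationary points are evaluated at other levels?

Convention, once: what follows is electronic energy at B3LYP-D3(BJ)/def2-SVP in the gas phase wherever nothing else is named, with each barrier counted from the minimum at the reactant end of the path. The saddle point and both minima were optimised there, and every other level below is a single point on those structures.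

At the geometry's own level the calculation finds a barrier of 58.9 kcal/mol in electronic energy above the minimum at the reactant end of the path at B3LYP-D3(BJ)/def2-SVP in the gas phase. For the two ends of the path it comes with a reaction energy of -19.8 kcal/mol in electronic energy between the minima at the two ends of the path at B3LYP-D3(BJ)/def2-SVP in the gas phase.

Now the same basis set with the dispersion term left off. Here I get a barrier of 59.9 kcal/mol in electronic energy above the minimum at the reactant end of the path at B3LYP/def2-SVP//B3LYP-D3(BJ)/def2-SVP in the gas phase. As a shift, set against B3LYP-D3(BJ)/def2-SVP, B3LYP/def2-SVP//B3LYP-D3(BJ)/def2-SVP raises the barrier, counted from the minimum at the reactant end of the path, by 1.1 kcal/mol, both in electronic energy in the gas phase. The end-to-end value is a reaction energy of -19.7 kcal/mol in electronic energy between the minima at the two ends of the path at B3LYP/def2-SVP//B3LYP-D3(BJ)/def2-SVP in the gas phase.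

Next come the two levels with the triple-zeta basis set. The single points yield a barrier of 65.0 kcal/mol in electronic energy above the minimum at the reactant end of the path at M06-2X/def2-TZVP//B3LYP-D3(BJ)/def2-SVP in the gas phase. Written as a difference, set against B3LYP-D3(BJ)/def2-SVP, M06-2X/def2-TZVP//B3LYP-D3(BJ)/def2-SVP raises the barrier, counted from the minimum at the reactant end of the path, by 6.1 kcal/mol, both in electronic energy in the gas phase. Alongside stands a reaction energy of -15.8 kcal/mol in electronic energy between the minima at the two ends of the path at M06-2X/def2-TZVP//B3LYP-D3(BJ)/def2-SVP in the gas phase.

Then the remaining level of the set. Its single points come out with a barrier of 62.3 kcal/mol in electronic energy above the minimum at the reactant end of the path at ωB97M-V/def2-TZVP//B3LYP-D3(BJ)/def2-SVP in the gas phase. For the ends of the path it has a reaction energy of -16.1 kcal/mol in electronic energy between the minima at the two ends of the path at ωB97M-V/def2-TZVP//B3LYP-D3(BJ)/def2-SVP in the gas phase. For the comparison column in my notebook, set against B3LYP-D3(BJ)/def2-SVP, ωB97M-V/def2-TZVP//B3LYP-D3(BJ)/def2-SVP raises the barrier, counted from the minimum at the reactant end of the path, by 3.4 kcal/mol, both in electronic energy in the gas phase.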